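The forecaster thought at first sight of a many-bond rearrangement in which an addition and a methyl shift would have to happen in one act. What the drawn structures show is plain enough. The whole change is `C[N:7]=[O:2].C[NH:3][NH:1][CH3:4]>>C[N:7]([OH:2])[NH:1][N:3](C)[CH3:4]`. As to the names, partner A is `C[NH:3][NH:1][CH3:4]`, which bears N1, N3, C4 and H3, and partner B is `C[N:7]=[O:2]`, which bears O2 and N7. N7-N1 forms between the two molecules, N3-H3 breaks and O2-H3 forms, and the methyl carbon changes its nitrogen: C4-N1 breaks and C4-N3 forms. The reacting atoms form a ring of six atoms at the transition state.

The forecaster reasoned that the addition across the nitroso group alone would be manageable, since the hydrazine nitrogen should attack readily and the oxygen should take up the hydrogen readily. It reasoned that the methyl shift would be the costly part. To the forecaster, a saturated carbon passing between two neighbouring nitrogens would have to go through a three-centre arrangement that should demand much distortion. The forecaster argued that this shift would also have to be synchronised with the other bond changes, and it expected a very high barrier on that ground. For the geometry, the forecaster pictured C4 roughly midway between N1 and N3, with the new carbon-nitrogen contact expected to be still long. The hydrogen was expected to have moved a good part of its way toward O2, because the oxygen was thought to be a strong acceptor. With the hydrogen transfer expected to be advanced, the carbon migration midway and the nitrogen-nitrogen bond partial, the forecaster concluded that the transition state would be central.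

The energy comes with its convention: unless something else is named, an energy here is an electronic energy at ωB97M-V/def2-TZVP on geometries from B3LYP-D3(BJ)/def2-SVP in the gas phase, and a barrier is counted from the separated molecules. On the frontier orbitals of the two molecules, the gap from the HOMO of partner A to the LUMO of partner B at B3LYP-D3(BJ)/def2-SVP, 3.8 eV, is smaller than the gap from the HOMO of partner B to the LUMO of partner A at B3LYP-D3(BJ)/def2-SVP, 7.6 eV. For the climb itself the calculation gives a barrier of 77.7 kcal/mol in electronic energy above the separated molecules at ωB97M-V/def2-TZVP//B3LYP-D3(BJ)/def2-SVP in the gas phase. The blind forecast of 60.0 kcal/mol for the barrier in electronic energy above the separated molecules at ωB97M-V/def2-TZVP//B3LYP-D3(BJ)/def2-SVP in the gas phase came out 17.7 kcal/mol too low.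

The geometry of the saddle point is taken bond by bond, beginning with the migrating methyl group. The optimised structure has C4-N3 measuring 1.96 Å at the transition state, to be set against C4-N3 measuring 1.45 Å at the product end of the path. On this distance, the blind forecast of 2.10 Å for C4-N3 at the transition state came out 0.14 Å too long, which counts as a hit. The bond that the methyl carbon gives up appears as C4-N1 measuring 1.82 Å, against C4-N1 measuring 1.45 Å at the reactant end of the path.

The hydrogen is the next atom to ask about. In the computed saddle point one finds O2-H3 measuring 1.01 Å at the transition state, beside O2-H3 measuring 0.98 Å at the product end of the path. The blind forecast of 1.30 Å for O2-H3 at the transition state came out 0.29 Å too long. The bond that the hydrogen leaves stands as N3-H3 measuring 1.74 Å, and the bond between the two molecules as N7-N1 measuring 1.50 Å.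

How far has each bond come in terms of bond order? A definition is needed here: by bond order is meant the Wiberg bond order in the IAO basis, by charge the IAO charge, at B3LYP-D3(BJ)/def2-SVP. For the hydrogen transfer, O2-H3 has covered 85% of the way to its product bond order at the transition state, and N3-H3 has covered 85% of the way to its product bond order. For the link between the molecules, N7-N1 has covered 83% of the way to its product bond order. For the methyl carbon, C4-N3 has covered 39% of the way to its product bond order, and C4-N1 has covered 52% of the way to its product bond order. The nitroso bond itself appears as N7-O2 with a bond order of 1.03. As for the sequence, along the path C4-N3 lags behind O2-H3, and along the path C4-N1 lags behind N7-N1. The path has a simple form: the path runs in one stage. Over the whole set, the several forming and breaking bonds have made 69% of their change in bond order on average at the transition state. Regarding the place of the saddle point between its two ends, the blind forecast that the transition state would be central does not hold: this is a late transition state.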